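`COC(=O)[C:8]1=[C:6](c2ccc(Br)cc2)[C@H:7]2O[C@@H:9]1[CH:2]=[CH:3]2`

Two bonds have to break, C7-C3 and C9-C2, and the step is drawn as `COC(=O)[C:8]1=[C:6](c2ccc(Br)cc2)[C@H:7]2O[C@@H:9]1[CH:2]=[CH:3]2>>COC(=O)[c:8]1[c:6](-c2ccc(Br)cc2)[cH:7]o[cH:9]1.[CH:3]#[CH:2]`.

The step drawn here, read from left to right, is a retro-Diels-Alder loss of an alkyne from a 7-oxanorbornadiene to a furan.

What stands on the left side? One bicyclic molecule, `COC(=O)[C:8]1=[C:6](c2ccc(Br)cc2)[C@@H:7]2[CH:3]=[CH:2][C@H:9]1O2`: a six-membered carbon ring bridged across C7 and C9 by a single oxygen atom. That ring holds two carbon-carbon double bonds, C6-C8 and C2-C3.

What sits at the atoms in question? C6 carries a para-bromophenyl group, and C8 carries a methyl ester group. C7 and C9, the two bridgehead carbons, bear one hydrogen atom each, and C2 and C3 likewise bear one hydrogen atom each.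

What stands on the right side? Two molecules. One is the furan `COC(=O)[c:8]1[cH:9]o[cH:7][c:6]1-c1ccc(Br)cc1`, a five-membered ring of C7, C6, C8, C9 and the oxygen atom. The other is acetylene, `[CH:3]#[CH:2]`, made of C2 and C3 with their hydrogen atoms.

Is any bond new between atoms that stand apart on the left? None is: every bond of the right side joins atoms already joined on the left.

What happens to the order of the bonds between these atoms? C6-C8 drops to a single bond. C7-C6 rises to a double bond, and so does C8-C9, and these two are the double bonds of the furan ring as drawn. C2-C3 rises to a triple bond.

In this class one molecule becomes two; each reaction energy is the difference between the separate, relaxed molecules of the two sides: what the product side has, less what the reactant side has; the geometries, the harmonic frequencies and the energies all come from one level, B3LYP-D3(BJ)/def2-SVP in the gas phase. This step's reaction energy: 19.4 kcal/mol in electronic energy, 14.9 kcal/mol with zero-point energy; the correction is -4.5 kcal/mol. Every vibration keeps some energy even at absolute zero, its zero-point energy; where one molecule splits, some of its vibrations turn into translation and rotation of the two parts, which takes from the product side's zero-point energy. Class aside, over 8,144 computed steps in which one molecule becomes two, none larger than 24 non-hydrogen atoms, the median of the corrections is -3.8 kcal/mol and four in five fall between -5.0 kcal/mol and -2.4 kcal/mol; a step of an unknown class can go by this: take 3.8 kcal/mol off its electronic reaction energy, give or take 1.4 kcal/mol. Narrowed to this class (242 counted steps) the median correction is -3.8 kcal/mol and four in five fall between -4.4 kcal/mol and -3.0 kcal/mol; this step lies under that range. On a further step of the class the estimate of the reaction energy with zero-point energy is its electronic reaction energy less 3.8 kcal/mol, give or take 0.8 kcal/mol, as far as that range reaches from the median; the margins told here describe the correction's spread, not the reaction energy's accuracy. For this step the count of molecules alone leads to 15.6 kcal/mol, the calculation to 14.9 kcal/mol: a gap of 0.7 kcal/mol, inside the count's margin of 1.4 kcal/mol. By the class's rule the estimate is 19.4 kcal/mol less 3.8 kcal/mol, or 15.6 kcal/mol: a gap of 0.7 kcal/mol to the computed 14.9 kcal/mol, inside that rule's margin of 0.8 kcal/mol; here the two rules come equally near; since the class's margin is the longer side of the class's range, a step beyond the end nearer the median can still lie inside that margin.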